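The acetoxy member is drawn as `CC(=O)O/[CH:7]=[CH:3]/[CH2:1][SiH2:2]C>>CC(=O)O[C@@H:7]([SiH2:2]C)[CH:3]=[CH2:1]`, the 4-fluorophenyl member as `C[SiH2:2][CH2:1]/[CH:3]=[CH:7]/c1ccc(F)cc1>>C[SiH2:2][C@H:7](c1ccc(F)cc1)[CH:3]=[CH2:1]`. Each of the two reactions drawn here, read from left to right, is a 1,3-silyl shift of an allylsilane.

A single group separates the two structures: the substituent on C7, which is an acetoxy group in the acetoxy member, joined to C7 through its ester oxygen, and a 4-fluorophenyl group in the 4-fluorophenyl member, joined through a ring carbon, with fluorine at the ring position opposite that carbon. Everything else in the two reactants is the same. Each is an allylsilane: the silicon Si2 carries one methyl group and two hydrogens and is bonded to the methylene carbon C1; C1 is bonded to C3; and C3 is double-bonded to C7, which holds one hydrogen beside the varied group. In both reactions the Si2-C7 bond forms and the Si2-C1 bond breaks, and the silicon ends on the other terminus of the three-carbon allyl unit. In the same step, C1-C3 rises to a double bond and C3-C7 drops to a single bond. The varied group stands directly on C7, an atom that gains a bond, and stays there, two bonds away from C1. Each product has a terminal vinyl unit, C3 and C1, and its C7 bears four different substituents: hydrogen, Si2, C3 and the varied group.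

The geometries come from B3LYP-D3(BJ)/def2-SVP for both levels; a gap is called only where it is larger than 1.0 kcal/mol; either member's barrier starts from the reactant at its lowest located minimum; electronic energy and the gas phase hold for every barrier here. The acetoxy member comes to a barrier of 53.9 kcal/mol at M06-2X/def2-TZVP, the 4-fluorophenyl member to one of 45.3 kcal/mol: the two lie 8.6 kcal/mol apart, and the 4-fluorophenyl member has the lower barrier. The barriers at ωB97M-V/def2-TZVP are 55.2 kcal/mol for the acetoxy member and 47.1 kcal/mol for the 4-fluorophenyl member: the 4-fluorophenyl member has the lower one, by 8.1 kcal/mol. Set against M06-2X/def2-TZVP, ωB97M-V/def2-TZVP moves the acetoxy member's barrier by +1.3 kcal/mol and the 4-fluorophenyl member's by +1.8 kcal/mol; taken as the 4-fluorophenyl member's barrier less the acetoxy member's, the gap is -8.6 kcal/mol at M06-2X/def2-TZVP and -8.1 kcal/mol at ωB97M-V/def2-TZVP, a move of 0.5 kcal/mol. Across 245 counted pairs of 186 reactions in this class, by size, the median move is 1.4 kcal/mol for a barrier and 0.2 kcal/mol for a gap, and eight gaps of ten move by 0.6 kcal/mol or less; where the gap is called at M06-2X/def2-TZVP, in 153 pairs, the order holds at ωB97M-V/def2-TZVP in 140, turns in none and is too close to call in 13; this pair is one of those counted. Turning to a further pair of the class, the estimate of the gap at ωB97M-V/def2-TZVP is the gap at M06-2X/def2-TZVP, to within 0.6 kcal/mol in eight cases of ten; the barriers themselves move at least twice as far: 1.4 kcal/mol in the median against 0.2 kcal/mol; these numbers leave aside how near either level comes to the truth. With 0.5 kcal/mol, the move of this pair's gap lies within the 0.6 kcal/mol that eight of ten keep; and the order stands: the lower barrier is the 4-fluorophenyl member's at M06-2X/def2-TZVP and at ωB97M-V/def2-TZVP.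

How often such an estimate holds was counted on some computed cases of the class; for further cases it may hold less often.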